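`C[C:9]1=[C:2](C(F)(F)F)[C@H:8]2[O:5][C:11](=O)[C@:10]1(Cl)[CH:4]=[CH:3]2`

A: Two bonds have to break, C10-C11 and C8-O5, and none has to form: `C[C:9]1=[C:2](C(F)(F)F)[C@H:8]2[O:5][C:11](=O)[C@:10]1(Cl)[CH:4]=[CH:3]2>>O=[C:11]=[O:5].C[c:9]1[c:10](Cl)[cH:4][cH:3][cH:8][c:2]1C(F)(F)F`.

A: The step drawn here, read from left to right, is a retro-Diels-Alder loss of carbon dioxide from the bicyclic adduct of a 2-pyrone and an alkyne.

B: Walk me through the reactant. What hangs where?

A: The carbon skeleton is a six-membered ring, spanned by a two-atom bridge. C10 carries the chlorine and C9 the methyl group; C2 carries the trifluoromethyl group, and C8, C4 and C3 each carry a hydrogen. The bridge runs from C10 through the carbonyl carbon C11 and then O5 to C8. Drawn double in the ring are C9-C2 and C4-C3.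

B: So C10 and C8 are the two bridgeheads?

A: Yes. Each of them belongs to the ring and to the bridge, C10 through its bond to C11 and C8 through its bond to O5.

B: And what is left when the bridge goes?

A: The bridge leaves as carbon dioxide, `O=[C:11]=[O:5]`, in which O5-C11 rises to a double bond. The six ring carbons remain as the benzene `C[c:9]1[c:10](Cl)[cH:4][cH:3][cH:8][c:2]1C(F)(F)F`, in which C10-C4, C10-C9, C3-C8 and C8-C2 gain double-bond character. In that ring the methyl group on C9 stands between the chlorine on C10 and the trifluoromethyl group on C2.

B: How do you count the energies and the bonds?

A: For the energies, barriers are counted from the minimum at the reactant end of the path; unless something else is named they are given in electronic energy, in the gas phase, at B3LYP-D3(BJ)/def2-SVP. For the bonds, bond orders are Wiberg bond orders in the IAO basis.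

B: Then C10-C11 and C8-O5 are the bonds to watch. Where does the transition state lie?

A: The transition state lies at 35% of the stretch of the path in which the bonds change. At C10 and C8, 35% into the stretch of the path in which the bonds change, the electronic energy at B3LYP-D3(BJ)/def2-SVP in the gas phase stands at 14.0 kcal/mol above the minimum at the reactant end of the path; C10-C11 is 1.83 Å long (bond order 0.57), C8-O5 is 1.86 Å long (0.48).

B: How far have the two breaking bonds come at that point?

A: The two breaking bonds have made 41% of their change in bond order at the transition state, on average: by that measure (under 40% early, over 60% late) it is central; where it lies on the way, in per cent of the stretch, is another measure.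

B: How high is the barrier?

A: The calculation gives a 14.0 kcal/mol barrier in electronic energy above the minimum at the reactant end of the path at B3LYP-D3(BJ)/def2-SVP in the gas phase. Beside it stands an 18.4 kcal/mol barrier in electronic energy above the minimum at the reactant end of the path at ωB97M-V/def2-TZVP//B3LYP-D3(BJ)/def2-SVP in the gas phase. The path runs in one stage.

B: And where do C10 and C11, C8 and O5 stand beyond the transition state?

A: 100% into the stretch of the path in which the bonds change, the electronic energy at B3LYP-D3(BJ)/def2-SVP in the gas phase stands at 26.5 kcal/mol below the minimum at the reactant end of the path; C10-C11 is 2.44 Å long (bond order 0.06), C8-O5 is 2.31 Å long (0.03). At 100% of that stretch the path is not yet at its end: the energy there lies 29.2 kcal/mol above the minimum at the product end of the path. The step comes with a reaction energy in electronic energy between the minima at the two ends of the path at B3LYP-D3(BJ)/def2-SVP in the gas phase that comes to -55.7 kcal/mol.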